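Let us put on the board what the forecaster could see, and what not. It saw the two drawn structures, `[H]/N=[C:5](\C)[NH:6]/[CH:8]=[CH:9]\O` going to `[H]/N=[C:5](\C)[CH:9](O)/[CH:8]=[N:6]/[H]`, the bonds that change, and the kind of number that was wanted. It saw no energy, no length and no bond order from the calculation.

We read the drawing ourselves for a moment. C5 carries a methyl group and an imino nitrogen, and it is bonded to N6. N6 bears a hydrogen and is bonded to C8. C8 is doubly bonded to C9, and C9 bears the hydroxyl group. In the product C5 sits on C9. C5-C9 forms. N6-C5 breaks. N6-C8 rises to a double bond, and C9-C8 drops to a single bond. The reacting atoms C5, N6, C8 and C9 close a ring of four atoms at the transition state.

Now the reasoning toward the guesses. The forecaster reasoned that a shift through such a small ring should be costly on electronic and geometric grounds. It thought that the groups would soften this cost. The forecaster argued that C5 could tolerate partial positive charge, since its imino nitrogen could share its lone pair with it. It reasoned that the bond to N6 could therefore break in a heterolytic way. The forecaster mistakenly pictured the hydroxyl group as pushing electron density toward C9, so that C9 would be a willing partner for C5; as a π donor, that group in fact enriches the far carbon, C8. The forecaster concluded that the step should look like a transfer within an ion pair, and that this should make it cheaper than a purely covalent shift but dearer than an ordinary pericyclic step. For the geometry, the forecaster expected the breaking bond to be clearly stretched beyond a normal single bond. It expected the forming bond to be somewhat longer still, since it thought that bonding between two carbons would set in at longer distance. The forecaster judged that two partial bonds stretched to a like degree should place the saddle point between the two ends of the path.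

We turn to the calculation, and we begin with the geometry of the ring. The optimised saddle point has C5-C9 at 1.92 Å at the transition state. On this forming bond, the forecast of 2.20 Å for C5-C9 is 0.28 Å longer than the calculated value. For the bond from the nitrogen we start at the minimum, where we find N6-C5 at 1.40 Å at the reactant end of the path. At the saddle point the same bond appears as N6-C5 at 1.51 Å at the transition state. The forecast of 1.98 Å for N6-C5 is 0.47 Å longer than the calculated value.

How far have the two bonds come? A word on conventions before we answer: charges are IAO charges and bond orders are Wiberg bond orders in the IAO basis, at B3LYP-D3(BJ)/def2-SVP. In these terms C5-C9 stands at 56% of its change in bond order at the transition state, while N6-C5 stands at 24% of its change in bond order. We also note that on average the two forming and breaking bonds stand at 40% of their change in bond order. As to where the saddle point lies along the path, the blind forecast that the transition state would be central holds: this is a central transition state.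

That leaves the height of the climb. Our convention for energies: barriers are counted from the minimum at the reactant end of the path; unless something else is named they are given in electronic energy, in the gas phase, at M06-2X/def2-TZVP//B3LYP-D3(BJ)/def2-SVP. The calculation gives a barrier of 65.9 kcal/mol in electronic energy above the minimum at the reactant end of the path at M06-2X/def2-TZVP//B3LYP-D3(BJ)/def2-SVP in the gas phase. Set against this number, the blind forecast of 40.0 kcal/mol for the barrier in electronic energy above the minimum at the reactant end of the path at M06-2X/def2-TZVP//B3LYP-D3(BJ)/def2-SVP in the gas phase lies 25.9 kcal/mol under the calculated value.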